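`C[n:1]1[n:6][n:5][c:9](-c2ccc(C3CCC3)o2)[n:2]1`

Reading the drawing first. The ring is five-membered and runs N1, N6, N5, C9, N2. A methyl group sits on N1, which lies between N6 and N2. C9 lies between N5 and N2 and carries a furan ring, and the furan in turn carries a cyclobutyl group. N5 and N6 bear no substituent. The step as drawn is `C[n:1]1[n:6][n:5][c:9](-c2ccc(C3CCC3)o2)[n:2]1>>C[N-:1][N+:2]#[C:9]c1ccc(C2CCC2)o1.[N:6]#[N:5]`.

The step drawn here, read from left to right, is a loss of dinitrogen from a 2,5-disubstituted tetrazole to a nitrile imine.

Two bonds break: C9-N5 and N1-N6. N5 and N6 leave as dinitrogen. On the right, N1 bears a formal negative charge, N2 bears a formal positive charge, and N2 and C9 are drawn with a triple bond.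

Now the energy question, from the structures alone. The forecaster reasoned that two broken sigma bonds and a lost aromatic ring would outweigh the new nitrogen-nitrogen triple bond. It reasoned that the reaction energy would be clearly uphill. The forecaster expected the barrier to sit above that reaction energy, since both ring bonds would have to be substantially broken before the triple bond formed. The forecaster expected the furan to lower both numbers compared with an alkyl group, by spreading the developing positive charge.

Numbers need a convention, so I am fixing it here. The level is ωB97M-V/def2-TZVP//B3LYP-D3(BJ)/def2-SVP in the gas phase and the energies are given in electronic energy, unless something else is named; a barrier is counted from the reactant at its lowest located minimum.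

How high is the saddle point? The calculation finds a barrier of 51.5 kcal/mol in electronic energy above the reactant at its lowest located minimum at ωB97M-V/def2-TZVP//B3LYP-D3(BJ)/def2-SVP in the gas phase. The blind forecast of 43.0 kcal/mol for the barrier in electronic energy above the reactant at its lowest located minimum at ωB97M-V/def2-TZVP//B3LYP-D3(BJ)/def2-SVP in the gas phase was 8.5 kcal/mol too low.

Next, the starting point of the count. The minimum at the reactant end of the path is a second place to start from. Counted from there, the saddle point has a barrier of 50.8 kcal/mol in electronic energy above the minimum at the reactant end of the path at ωB97M-V/def2-TZVP//B3LYP-D3(BJ)/def2-SVP in the gas phase.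

What does the choice of level do to the same structures? The barrier in electronic energy above the reactant at its lowest located minimum in the gas phase, always with the saddle point and the minima on both sides as optimised at B3LYP-D3(BJ)/def2-SVP, comes to 44.5 kcal/mol at B3LYP-D3(BJ)/def2-SVP, 42.6 kcal/mol at B3LYP-D3(BJ)/6-31G(d), 50.1 kcal/mol at PBE0-D3(BJ)/def2-TZVP, 55.6 kcal/mol at ωB97X-D/def2-SVP and 51.5 kcal/mol at ωB97M-V/def2-TZVP.

Each shift is worth writing down on its own. Set against B3LYP-D3(BJ)/def2-SVP, B3LYP-D3(BJ)/6-31G(d)//B3LYP-D3(BJ)/def2-SVP lowers the barrier, counted from the reactant at its lowest located minimum, by 1.9 kcal/mol, both in electronic energy in the gas phase. A shift the other way comes next: set against B3LYP-D3(BJ)/def2-SVP, PBE0-D3(BJ)/def2-TZVP//B3LYP-D3(BJ)/def2-SVP raises the barrier, counted from the reactant at its lowest located minimum, by 5.6 kcal/mol, both in electronic energy in the gas phase. And a third: set against B3LYP-D3(BJ)/def2-SVP, ωB97X-D/def2-SVP//B3LYP-D3(BJ)/def2-SVP raises the barrier, counted from the reactant at its lowest located minimum, by 11.1 kcal/mol, both in electronic energy in the gas phase.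

Continuum solvent comes last, one solvent at a time, two models each. Going from the gas phase to a conductor-like polarizable continuum model of toluene at B3LYP-D3(BJ)/def2-SVP, in electronic energy, raises the barrier, counted from the reactant at its lowest located minimum, by 1.8 kcal/mol; with the other model, going from the gas phase to the SMD (solvation model based on density) continuum model of toluene at B3LYP-D3(BJ)/def2-SVP, in electronic energy, raises the barrier, counted from the reactant at its lowest located minimum, by 2.5 kcal/mol. The second solvent gets the same two treatments. Going from the gas phase to a conductor-like polarizable continuum model of acetonitrile at B3LYP-D3(BJ)/def2-SVP, in electronic energy, raises the barrier, counted from the reactant at its lowest located minimum, by 3.2 kcal/mol; with the other model, going from the gas phase to the SMD (solvation model based on density) continuum model of acetonitrile at B3LYP-D3(BJ)/def2-SVP, in electronic energy, raises the barrier, counted from the reactant at its lowest located minimum, by 4.1 kcal/mol.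

Last, where the step leads. The path ends on a reaction energy in electronic energy between the minima at the two ends of the path at ωB97M-V/def2-TZVP//B3LYP-D3(BJ)/def2-SVP in the gas phase that comes to 23.3 kcal/mol. The geometry's own level has a reaction energy in electronic energy between the minima at the two ends of the path at B3LYP-D3(BJ)/def2-SVP in the gas phase that comes to 21.2 kcal/mol. A third figure is a reaction energy in electronic energy between the separate, relaxed molecules of the two sides at ωB97M-V/def2-TZVP//B3LYP-D3(BJ)/def2-SVP in the gas phase that comes to 24.8 kcal/mol. The blind forecast of 23.0 kcal/mol for the reaction energy in electronic energy between the separate, relaxed molecules of the two sides at ωB97M-V/def2-TZVP//B3LYP-D3(BJ)/def2-SVP in the gas phase was 1.8 kcal/mol too low, which counts as a hit.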